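`[CH3:6][OH:7].C[C:4](c1ccoc1)=[O:2]`

H6-C4 and H7-O2 are the bonds to form, H6-C6 and O7-H7 the bonds to break, in the reaction `[CH3:6][OH:7].C[C:4](c1ccoc1)=[O:2]>>[CH2:6]=[O:7].C[C@@H:4](c1ccoc1)[OH:2]`. As drawn, from left to right, this step is an uncatalysed transfer of two hydrogens from an alcohol to a carbonyl group. The alcohol is methanol, `[CH3:6][OH:7]`: C6 carries three hydrogens, H6 among them, as well as O7, and O7 carries H7. The carbonyl partner is a ketone, `C[C:4](=[O:2])c1ccoc1`, in which C4 is double-bonded to O2 and also bears a methyl group and a furan ring, five atoms with one oxygen, joined to C4 through a ring carbon that has no bond to the ring oxygen. Neither reactant carries a formal charge, and C4 bears no hydrogen. H6 passes from C6 to C4, and H7 passes from O7 to O2. C6-O7 rises to a double bond, and C4-O2 drops to a single bond. The new molecules are formaldehyde, `[CH2:6]=[O:7]`, in which C6 bears two hydrogens, and the secondary alcohol `C[C@H:4]([OH:2])c1ccoc1`, in which C4 bears the former H6 and O2 bears the former H7; C4 is now a stereocentre, drawn with one configuration. The two barriers told here count from the separated molecules; in this class two molecules meet at the saddle point; all at B3LYP-D3(BJ)/def2-SVP in the gas phase, the geometries and harmonic frequencies too. A barrier with zero-point energy is the electronic barrier plus the change in the energy that vibrations retain at absolute zero. With zero-point energy the barrier of this step reads 23.4 kcal/mol, in electronic energy 26.0 kcal/mol: they differ by the correction, -2.6 kcal/mol. 131 steps counted for the class: a median correction of -2.4 kcal/mol, four in five between -2.9 kcal/mol and -2.0 kcal/mol; this step's correction lies inside that range. On a further step of the class take 2.4 kcal/mol off the electronic barrier and keep a margin of 0.5 kcal/mol: that held in at least four of five counted steps. Applied here the rule yields 23.6 kcal/mol, the calculation 23.4 kcal/mol; that leaves 0.2 kcal/mol, which is inside the margin. B3LYP-D3(BJ)/def2-SVP puts this step's electronic barrier too low: on the same geometries ωB97M-V/def2-TZVP gives 34.6 kcal/mol.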